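The chloro member: `C/[CH:5]=[CH:3]\Cl.Clc1ccc([C:4](=[O:2])[O:7][OH:6])cc1>>C[C@@H:5]1[C@H:3](Cl)[O:6]1.Clc1ccc([C:4]([OH:2])=[O:7])cc1`

The hydroxymethyl member: `C/[CH:5]=[CH:3]\CO.Clc1ccc([C:4](=[O:2])[O:7][OH:6])cc1>>C[C@H:5]1[C@@H:3](CO)[O:6]1.Clc1ccc([C:4]([OH:2])=[O:7])cc1`

Taken from left to right as drawn, the one reaction is an epoxidation of an alkene by a peracid (the Prilezhaev reaction) and so is the other.

Same in both reactions: the left-hand side pairs the peracid with an alkene whose carbons are C5, carrying a methyl group, and C3. The right-hand side pairs an epoxide with the carboxylic acid left from the peracid. Note for later: an epoxide is a three-membered ring of two carbons and one oxygen. The atoms to track in the peracid are H6, O2, C4, O7 and O6.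

Bonds, for both members at once. The right-hand side has three bonds that the left-hand side lacks: C5-O6 and C3-O6, which close the epoxide, and H6-O2, the new bond of the acid's hydroxyl group. Two bonds are gone: O6-H6 and O6-O7. C5-C3 drops to a single bond. C4-O2 also drops to a single bond, and O7-C4 rises to a double bond.

One group is changed, and it is the group on C3. In the chloro member it is a chlorine atom; in the hydroxymethyl member it is a hydroxymethyl group, bound through its carbon. The chlorine on the peracid's benzene ring belongs to the shared part, so don't mix the two up. On both sides of both reactions the group sits directly on C3, an atom whose bonds change: on the left on an alkene carbon, on the right on a ring carbon of the epoxide. The hydroxyl oxygen of the hydroxymethyl group sits one carbon off from C3.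

A reaction energy is, for both members, the difference between the separate, relaxed molecules of the two sides, left-hand side subtracted from right-hand side; a difference of 1.0 kcal/mol or less is too close to call; above that, the lower reaction energy is the more negative or less positive one; the reaction energies compared are electronic ones, from the single level B3LYP-D3(BJ)/def2-SVP; in the solvent model no structure is relaxed again: reactants and products stand as optimised in the gas phase.

In the gas phase the chloro member shows a reaction energy of -49.9 kcal/mol, the hydroxymethyl member one of -54.1 kcal/mol: a difference of 4.2 kcal/mol, and the hydroxymethyl member lies lower.

In a conductor-like polarizable continuum model of acetonitrile the reaction energy of the chloro member is -52.7 kcal/mol and that of the hydroxymethyl member -55.9 kcal/mol; the hydroxymethyl member's reaction energy is the lower of the two, by 3.2 kcal/mol.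

The hydroxymethyl member's reaction energy less the chloro member's equals the energy of an exchange on paper, in which the hydroxymethyl member's reaction runs forwards and the chloro member's backwards.

On going from the gas phase to the conductor-like model of acetonitrile the reaction energy of the chloro member shifts by -2.8 kcal/mol, the one of the hydroxymethyl member by -1.8 kcal/mol; the difference was -4.2 kcal/mol and becomes -3.2 kcal/mol: a change of 1.0 kcal/mol.

From 412 reactions of this class 570 pairs were formed and counted: 0.3 kcal/mol is the median size of a difference's change, 2.7 kcal/mol that of a reaction energy's shift; in eight pairs out of ten the change is 0.8 kcal/mol or less; ranking is possible in the gas phase for 314 pairs: in the conductor-like model of acetonitrile the ranking comes out the same in 288, opposite in none, too close to call in 26; that count includes this pair.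

For one more pair from the class, take the difference as it stands in the gas phase and use that value in the conductor-like model of acetonitrile: eight pairs out of ten stay within 0.8 kcal/mol; the ranking is kept in 288 of 314 ranked pairs; the 0.3 kcal/mol of a difference compares with 2.7 kcal/mol for a reaction energy on its own: at least double; what is measured is the change of medium, not the error of the continuum model.

This pair: a change of 1.0 kcal/mol in the difference, outside the 0.8 kcal/mol that covers eight pairs in ten; the ranking is the same both times: the hydroxymethyl member lies lower in the gas phase and in the conductor-like model of acetonitrile.

How often such an estimate holds was counted on some computed cases of the class; for further cases it may hold less often.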